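The bonds to make in `O=C1CC[N+:7](=[CH2:3])[N-:8]1.CO[C:4](C)=[CH2:1]>>CO[C@@:4]1(C)[CH2:3][N:7]2CCC(=O)[N:8]2[CH2:1]1` are C3-C4 and N8-C1, while C3-N7 and C4-C1 each drop to a single bond. The step drawn here, read from left to right, is a 1,3-dipolar cycloaddition of an azomethine imine to an alkene. The azomethine imine `[CH2:3]=[N+:7]1CCC(=O)[N-:8]1` is a five-membered ring of N7, N8, a carbonyl carbon and two methylene carbons. N7 carries the positive charge and holds C3, a methylene end outside the ring, by a double bond. N8 carries the negative charge and is bonded to N7 and to the carbonyl carbon. The alkene `[CH2:1]=[C:4](C)OC` has a methylene end, C1, and another alkene carbon, C4, which bears a methoxy group and a methyl group. The product `CO[C@@:4]1(C)[CH2:3][N:7]2CCC(=O)[N:8]2[CH2:1]1` has a new five-membered ring of C3, C4, C1, N8 and N7, which shares both nitrogens with the old ring. Neither nitrogen carries a formal charge in it, and C4 is now a stereocentre bearing the methoxy group, the methyl group, C3 and C1. On geometries from B3LYP-D3(BJ)/def2-SVP throughout: electronic energies in the gas phase, with barriers from the separated molecules. This step's barrier reads 13.4 kcal/mol at B3LYP-D3(BJ)/def2-SVP and 18.8 kcal/mol at B3LYP-D3(BJ)/def2-TZVP, a move by +5.4 kcal/mol. Of its class 339 steps are computed alike: for them that move has a median of +4.9 kcal/mol, and eight of ten lie between +3.8 kcal/mol and +6.1 kcal/mol: this step lies inside that span. For a next step computed alike expect the barrier at B3LYP-D3(BJ)/def2-TZVP within 1.2 kcal/mol of its barrier at B3LYP-D3(BJ)/def2-SVP plus the class's median: in the class itself that held for eight of ten or more of the steps. Left as it stands, this step's 13.4 kcal/mol at B3LYP-D3(BJ)/def2-SVP lies 5.4 kcal/mol from its barrier at B3LYP-D3(BJ)/def2-TZVP; the sum comes to 18.3 kcal/mol with the median, 0.5 kcal/mol away: within the allowance. This step is one of the 339 steps counted.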